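What stands on the ring? The drawn reactant, `C[Si](C)(C)[C@@H:8]1[C:2](=O)[CH:4]=[C:1]1Cl`, is a cyclobutenone with four ring atoms. C8 is the one saturated ring carbon, and it bears the trimethylsilyl group and one hydrogen. Its two ring neighbours are C2, the carbonyl carbon, and C1, which bears the chlorine. C4 bears one hydrogen, is double-bonded to C1 and is singly bonded to C2.

Which bonds change? The step as drawn is `C[Si](C)(C)[C@@H:8]1[C:2](=O)[CH:4]=[C:1]1Cl>>C[Si](C)(C)/[CH:8]=[C:1](/Cl)[CH:4]=[C:2]=O`. Both sides hold the same atoms, so one molecule opens into an isomer. C2-C8 breaks, and this is the link between the carbonyl carbon and the carbon that bears the silyl group. C2-C4 rises to a double bond, and C2 then stands between two double bonds, the one to C4 and the one to oxygen. C1-C8 rises to a double bond, and C4-C1 drops to a single bond. No pair of atoms becomes newly bonded.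

What does the product look like? `C[Si](C)(C)/[CH:8]=[C:1](/Cl)[CH:4]=[C:2]=O` is an open chain with a ketene at one end and the silyl group at the other. The chlorine remains on C1, the silyl group remains on C8, and C4 keeps its hydrogen. As drawn, the silyl group and the chlorine stand on opposite sides of the double bond between C8 and C1. C8 is a stereocentre in the reactant and a double-bond carbon in the product. The reactant as drawn has two double bonds, and the product has three.

How high is the barrier to this ring opening?

Each number in a solvent rests on single points at the gas-phase geometries, in electronic energy at B3LYP-D3(BJ)/def2-SVP, and is set against the gas phase; the barrier is counted from the minimum at the reactant end of the path; up to 0.5 kcal/mol counts as about the same. The calculation finds a barrier of 20.3 kcal/mol in the gas phase for this ring opening. The conductor-like model raises the barrier by 1.6 kcal/mol in acetonitrile and raises it by 0.9 kcal/mol in toluene. SMD raises the barrier by 1.7 kcal/mol in acetonitrile and raises it by 1.1 kcal/mol in toluene. Which of the two continuum models is used, the conductor-like one or SMD, moves the barrier by no more than 0.5 kcal/mol for either solvent.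

Which atoms carry the charge in question? By charge is meant the IAO charge. The labelled atoms are C8, C2, C4 and C1, the four ring carbons of the drawn reactant: C2-C8 breaks, C2-C4 and C1-C8 each rise to a double bond, and C4-C1 drops to a single bond. Signs aside, the labelled atoms bear 0.22 e more charge at the transition state than at the reactant end of the path. Of every 100 steps computed alike whose labelled atoms bear over 0.10 e more charge, signs aside, at the transition state, acetonitrile in the conductor-like model lowers the barrier in 64, leaves it about the same in 20 and raises it in 16: this step is one of the 16 with the higher barrier; in SMD acetonitrile raises this step's barrier.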